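Across `C=[C:4]1[CH-:6][C@@H:7](C)[N+:9]1(N)N>>C=[C:4](/[CH:6]=[CH:7]\C)[N:9](N)N`, what becomes of the bonds N9-C7 and C6-C7?

The steps classed with this one are steps that start from one molecule, taken from a public data set and computed anew; they share one pattern of bonds with it: a carbon-nitrogen bond breaks and a carbon-carbon single bond becomes a double bond. Membership goes by the changing bonds and by which of them share an atom, not by what else the molecule bears; the largest member has 10 non-hydrogen atoms.

The bond N9-C7 breaks, and C6-C7 rises to a double bond.

What is the reactant? It is a four-membered ring of C4, C6, C7 and N9, neutral overall, with a formal positive charge on N9 and a formal negative charge on C6.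

What sits on the ring atoms? N9 bears two amino groups beside its ring bonds to C4 and C7. C7 is a stereocentre as drawn and bears a methyl group and one hydrogen. C6 bears one hydrogen and links C7 to C4. C4 bears a methylene group, attached outside the ring by a double bond.

What is new in the product? The ring has opened to a chain, and the formal charges on C6 and N9 are gone. C6 and C7 each bear one hydrogen on the new double bond, with C4 and the methyl group cis across it. Together with the methylene group on C4, this double bond completes a diene. N9 is now a neutral nitrogen, bonded to C4 and its two amino groups.

Both barriers are electronic energies in the gas phase, counted from the minimum at the reactant end of the path, on geometries from B3LYP-D3(BJ)/def2-SVP.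

+0.1 kcal/mol: by so much this step's barrier moves from B3LYP/def2-SVP, 10.0 kcal/mol, to B3LYP-D3(BJ)/def2-SVP, 10.1 kcal/mol. Eight of ten of the 87 steps of its class computed alike show a move between -0.1 kcal/mol and +0.5 kcal/mol, with a median of +0.2 kcal/mol: this step lies inside that span. In the median the class hardly moves, by +0.2 kcal/mol: what matters is the allowance; take the barrier at B3LYP/def2-SVP of a next step computed alike and add the median of its class; the barrier at B3LYP-D3(BJ)/def2-SVP should lie within 0.3 kcal/mol of that: of the steps counted, eight of ten or more bear that out. On this step itself the barrier at B3LYP/def2-SVP lies 0.1 kcal/mol from the one at B3LYP-D3(BJ)/def2-SVP; the median added brings it to 10.2 kcal/mol, 0.1 kcal/mol away: within the allowance. This step is itself among the 87 steps counted.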